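`C/[N:9]=[CH:5]/N.C=[CH:1][NH:7]C`

The bonds at stake are C1-C5, N7-N9, N7-C1 and C5-N9, in the reaction `C/[N:9]=[CH:5]/N.C=[CH:1][NH:7]C>>C=[CH:1][CH:5](N)[N:9](C)[NH:7]C`. A carbon-carbon bond forms, a nitrogen-nitrogen bond forms, a carbon-nitrogen bond breaks and a carbon-nitrogen double bond becomes a single bond: this step and the other members of its class, steps that start from two molecules, taken from a public data set and computed anew, share this pattern of bonds. The class takes in which changing bonds share an atom and leaves out all else in a structure; in size the members go up to 10 non-hydrogen atoms. One reactant, `C/[N:9]=[CH:5]/N`, has its carbon-nitrogen double bond between C5 and N9: C5 bears an amino group and one hydrogen, N9 bears a methyl group. The other reactant, `C=[CH:1][NH:7]C`, is a secondary amine with a vinyl group on nitrogen: C1 is the inner carbon of that vinyl group, bearing one hydrogen and a terminal methylene, and it is bonded to N7, which bears a methyl group and one hydrogen. In the step N7-C1 breaks, N7-N9 forms, C1-C5 forms, and C5-N9 drops to a single bond. At the saddle point C1, C5, N9 and N7 make up a ring of four atoms. The product, `C=[CH:1][CH:5](N)[N:9](C)[NH:7]C`, is an open chain with a new carbon-carbon bond and a new nitrogen-nitrogen bond: C1 now bears the methylene end, one hydrogen and C5; C5 bears C1, the amino group, one hydrogen and N9; N9 bears its methyl group, C5 and N7; N7 bears its methyl group, one hydrogen and N9. Electronic energies in the gas phase, barriers from the separated molecules; both levels on geometries from B3LYP-D3(BJ)/def2-SVP. From M06-2X/def2-TZVP to ωB97M-V/def2-TZVP this step's barrier goes from 93.1 kcal/mol to 91.9 kcal/mol: by -1.2 kcal/mol. Eight of ten of the 44 steps of its class computed alike show a move between -2.5 kcal/mol and -0.9 kcal/mol, with a median of -1.7 kcal/mol: this step lies inside that span. For a next step of this class computed alike, add the class's median to its barrier at M06-2X/def2-TZVP and allow 0.8 kcal/mol either way for the barrier at ωB97M-V/def2-TZVP: of the steps counted, eight of ten or more bear that out. With nothing added this step's barriers at M06-2X/def2-TZVP and at ωB97M-V/def2-TZVP lie 1.2 kcal/mol apart; once the median is added the distance is 0.5 kcal/mol (the sum: 91.4 kcal/mol): within the allowance. This step is itself among the 44 steps counted.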